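Let us start with what stands on the board: `C[CH2:1][OH:7].C/[N:4]=[CH:5]/c1ccncc1>>C[CH:1]=[O:7].C[NH:4][CH2:5]c1ccncc1`. C1 carries a methyl group, O7 and H1, and O7 carries H7. N4 carries a methyl group, and C5 carries a pyridine ring and is double-bonded to N4.

As drawn, from left to right, this step is an uncatalysed transfer of two hydrogens from an alcohol to an imine.

H1-C1 breaks and H1-C5 forms; O7-H7 breaks and H7-N4 forms. C1-O7 gains double-bond character, and C5-N4 drops to a single bond.

What should this cost? The forecaster reasoned that the methyl group on C1 would help C1 give up H1. It reasoned that the methyl group on N4 would make N4 a stronger base for H7. The pyridine ring should make C5 a somewhat better acceptor of H1 and should also stabilise the imine. The forecaster assumed that both partners would have to distort heavily. It reasoned that two strong bonds would be partly broken before the new ones were well formed.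

For the overall energy, the forecaster expected the loss of hydrogen from the alcohol to cost energy. It thought that hydrogenating a carbon-nitrogen double bond would pay more than hydrogenating a carbon-oxygen double bond. It expected conjugation with the pyridine ring to trim that advantage. The forecaster concluded that the net step would run downhill.

Now we agree on a convention for the board: unless something else is named, barriers are counted from the separated molecules and given in electronic energy, in the gas phase, at ωB97M-V/def2-TZVP//B3LYP-D3(BJ)/def2-SVP. The calculation gives a 29.9 kcal/mol barrier at ωB97M-V/def2-TZVP//B3LYP-D3(BJ)/def2-SVP in the gas phase, in electronic energy, above the separated molecules. Turning to the height of this climb, the blind forecast of 40.0 kcal/mol for the barrier in electronic energy above the separated molecules at ωB97M-V/def2-TZVP//B3LYP-D3(BJ)/def2-SVP in the gas phase came out 10.1 kcal/mol too high.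

Zero-point energy comes next, and we write a 27.8 kcal/mol barrier at ωB97M-V/def2-TZVP//B3LYP-D3(BJ)/def2-SVP in the gas phase, in electronic energy with zero-point energy, above the separated molecules. Enthalpy brings us to a 27.2 kcal/mol barrier at ωB97M-V/def2-TZVP//B3LYP-D3(BJ)/def2-SVP in the gas phase, in enthalpy, above the separated molecules.

The free energy of activation is the Gibbs energy of the saddle point minus that of the separated molecules, with enthalpy and entropy both counted, at a chosen temperature and standard state.

For the same saddle point we now have a 39.9 kcal/mol barrier at ωB97M-V/def2-TZVP//B3LYP-D3(BJ)/def2-SVP in the gas phase, in free energy (harmonic, 1 atm), above the separated molecules. Treating the low modes after Grimme, we reach a 40.7 kcal/mol barrier at ωB97M-V/def2-TZVP//B3LYP-D3(BJ)/def2-SVP in the gas phase, in free energy (low modes after Grimme, 1 atm), above the separated molecules. The change of standard state puts us at a 38.0 kcal/mol barrier at ωB97M-V/def2-TZVP//B3LYP-D3(BJ)/def2-SVP in the gas phase, in free energy (harmonic, 1 M), above the separated molecules. With the low modes again treated after Grimme, we have a 38.8 kcal/mol barrier at ωB97M-V/def2-TZVP//B3LYP-D3(BJ)/def2-SVP in the gas phase, in free energy (low modes after Grimme, 1 M), above the separated molecules.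

Where does the step lead? The step has a reaction energy of -0.2 kcal/mol at B3LYP-D3(BJ)/def2-SVP in the gas phase, in electronic energy, between the minima at the two ends of the path. We note a reaction energy of -3.0 kcal/mol at ωB97M-V/def2-TZVP//B3LYP-D3(BJ)/def2-SVP in the gas phase, in electronic energy, between the minima at the two ends of the path. We also write a reaction energy of -3.8 kcal/mol at ωB97M-V/def2-TZVP//B3LYP-D3(BJ)/def2-SVP in the gas phase, in electronic energy, between the separate, relaxed molecules of the two sides. The blind forecast of -6.0 kcal/mol for the reaction energy in electronic energy between the separate, relaxed molecules of the two sides at ωB97M-V/def2-TZVP//B3LYP-D3(BJ)/def2-SVP in the gas phase came out 2.2 kcal/mol too low.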